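How high is the barrier of this step, and how can one saddle point carry several different numbers?

Let us start with the structures, since everything else hangs on them. The reaction is `[CH2:3]=[S+:1][O-:4].C1C[CH:2]=[CH:8]C1>>C1C[C@H:2]2[CH2:3][S:1][O:4][C@H:8]2C1`. In `[CH2:3]=[S+:1][O-:4]` the sulfur S1 stands in the middle of a three-atom chain: the methylene end C3 is doubly bonded to it on one side, and the oxygen O4 is singly bonded to it on the other. S1 carries a formal positive charge and O4 a formal negative one. In `[CH:8]1=[CH:2]CCC1` the double bond C2-C8 lies in a five-membered ring of carbons, and each of these two carbons bears one hydrogen and a ring methylene group. The product `C1C[C@H:2]2[CH2:3][S:1][O:4][C@H:8]2C1` retains that carbon ring and has a further five-membered ring fused to it, running C2, C3, S1, O4, C8.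

Reading across the arrow, the C3-C2 bond forms and the O4-C8 bond forms. C3-S1 drops to a single bond, and C2-C8 drops to a single bond. In the calculation the saddle point is endo, and its reacting atoms form a ring of five atoms.

Three questions are open now. How high does that saddle point stand above the two separated molecules? How far does the figure move when the energy is taken at another level on the same geometries? And what happens to it in a continuum solvent?

To have one convention for all that comes, energies are given in electronic energy at ωB97M-V/def2-TZVP//B3LYP-D3(BJ)/def2-SVP in the gas phase, unless something else is named, and a barrier is counted from the separated molecules. On that footing the calculation arrives at a barrier in electronic energy above the separated molecules at ωB97M-V/def2-TZVP//B3LYP-D3(BJ)/def2-SVP in the gas phase that comes to 19.5 kcal/mol.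

Now the level of theory, with the structures held as they are: the barrier in electronic energy above the separated molecules in the gas phase, always with the saddle point and the minima on both sides as optimised at B3LYP-D3(BJ)/def2-SVP, comes to 8.3 kcal/mol at B3LYP-D3(BJ)/def2-SVP, 8.7 kcal/mol at B3LYP-D3(BJ)/6-31G(d), 18.9 kcal/mol at M06-2X/def2-TZVP and 19.5 kcal/mol at ωB97M-V/def2-TZVP. Take the level that produced the geometries as the reference. One comparison stays with the same functional: in electronic energy in the gas phase, the change from B3LYP-D3(BJ)/def2-SVP to B3LYP-D3(BJ)/6-31G(d)//B3LYP-D3(BJ)/def2-SVP moves the barrier, counted from the separated molecules, by 0.4 kcal/mol, which counts as about the same. Another goes to a different functional: in electronic energy in the gas phase, the change from B3LYP-D3(BJ)/def2-SVP to M06-2X/def2-TZVP//B3LYP-D3(BJ)/def2-SVP raises the barrier, counted from the separated molecules, by 10.7 kcal/mol.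

Solvent comes last, as four continuum models, two for each of two solvents. For the first solvent, going from the gas phase to a conductor-like polarizable continuum model of acetonitrile at B3LYP-D3(BJ)/def2-SVP, in electronic energy, raises the barrier, counted from the separated molecules, by 1.3 kcal/mol, and going from the gas phase to the SMD (solvation model based on density) continuum model of acetonitrile at B3LYP-D3(BJ)/def2-SVP, in electronic energy, moves the barrier, counted from the separated molecules, by 0.7 kcal/mol, which counts as about the same. For the second solvent, going from the gas phase to a conductor-like polarizable continuum model of toluene at B3LYP-D3(BJ)/def2-SVP, in electronic energy, moves the barrier, counted from the separated molecules, by 0.7 kcal/mol, which counts as about the same, and going from the gas phase to the SMD (solvation model based on density) continuum model of toluene at B3LYP-D3(BJ)/def2-SVP, in electronic energy, moves the barrier, counted from the separated molecules, by 0.6 kcal/mol, which counts as about the same.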